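What happens in the step `C/[C:9](O)=[N:6]/[C@H:1](C)[OH:3]>>C[C:9](O)(/[N:6]=[CH:1]\C)[OH:3]`, which bonds change between which labelled atoms, and what does the calculation give for its barrier?

As drawn, the reactant is one open-chain molecule in which N6 joins the two reacting carbons. C1 is a stereocentre and bears a hydrogen, a methyl group, the hydroxyl oxygen O3 and N6. C9 bears a methyl group, a second hydroxyl group and the double bond to N6. N6 has C1 and C9 as its two neighbours.

A carbon-oxygen bond forms, a carbon-oxygen bond breaks, a carbon-nitrogen single bond becomes a double bond and a carbon-nitrogen double bond becomes a single bond: this pattern the step shares with the other members of its class, steps that start from one molecule, all from a public data set, all recomputed at one level. In the steps of one class the same bonds change and the same ones share an atom; the members have at most 9 non-hydrogen atoms.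

Here the four bonds that change lie among the atoms C1, N6, C9 and O3. C9-O3 forms, and this places the hydroxyl oxygen O3 on C9. C1-O3 breaks, and this takes the same oxygen off C1. C9-N6 drops to a single bond, and C1-N6 rises to a double bond. At the saddle point the reacting atoms form a ring of four atoms, in which O3 and N6 each stand between C1 and C9. In the product C9 bears two hydroxyl groups, a methyl group and the single bond to N6, and C1 bears a hydrogen, a methyl group and the double bond to N6.

Both barriers count from the minimum at the reactant end of the path, at B3LYP-D3(BJ)/def2-SVP, with geometries and harmonic frequencies of that level, as an ideal gas at 298.15 K and 1 atm; in this class one molecule passes through the saddle point. A Gibbs free energy of activation adds to the electronic barrier the changes in zero-point energy, thermal enthalpy and, times minus the temperature, entropy. In electronic energy the barrier is 62.1 kcal/mol, in free energy 60.6 kcal/mol: this step's correction comes to -1.5 kcal/mol. Counted over 66 of the class's steps, the correction has a median of -1.5 kcal/mol; the middle four fifths reach from -2.9 kcal/mol to -0.5 kcal/mol; the step told here lies inside that range. On a further step of the class take 1.5 kcal/mol off the electronic barrier and keep a margin of 1.4 kcal/mol: that held in at least four of five counted steps. Here: 60.6 kcal/mol with the median correction, 60.6 kcal/mol by the calculation: 0.0 kcal/mol apart, inside the margin.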